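In `O=C[C@H]1[C@H](C(F)(F)F)[C@@H:8]2[CH:4]=[CH:3][C@H:7]1[N:9]=[N:2]2>>O=C[C@H]1[C@H](C(F)(F)F)[CH:8]=[CH:4][CH:3]=[CH:7]1.[N:9]#[N:2]` the bonds that have to break are C7-N9 and N2-C8, and no new pair of atoms has to be joined. C7 and C8 are the bridgeheads of the drawn bicycle. Three bridges link them: one through N9 and N2, one through C4 and C3, and a two-carbon bridge that carries the formyl group beside C7 and the trifluoromethyl group beside C8.

With C7-N9 and N2-C8 broken, the pair N9 and N2 leaves as dinitrogen, drawn with a triple bond. The carbon ring that remains has six atoms. In it C4-C3 drops to a single bond, while C7-C3 and C8-C4 each rise to a double bond.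

The step drawn here, read from left to right, is a retro-Diels-Alder loss of dinitrogen from the bridged adduct of an azine and an alkene or allene.

The saddle point and the minima on both sides were optimised at B3LYP-D3(BJ)/def2-SVP, and each further level is a single point on those geometries.

How high is the barrier at the geometry's own level? Here the level is B3LYP-D3(BJ)/def2-SVP in the gas phase, energies are told in electronic energy and a barrier is measured from the reactant at its lowest located minimum, save where something else is named. For the loss of dinitrogen from `O=C[C@H]1[C@H](C(F)(F)F)[C@@H]2C=C[C@H]1N=N2`, the calculation gives a barrier of 6.1 kcal/mol at B3LYP-D3(BJ)/def2-SVP in the gas phase, in electronic energy, above the reactant at its lowest located minimum.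

What does another basis set on that same functional give for this saddle point? The answer is a barrier of 5.8 kcal/mol at B3LYP-D3(BJ)/6-31G(d)//B3LYP-D3(BJ)/def2-SVP in the gas phase, in electronic energy, above the reactant at its lowest located minimum.

The next two levels carry another functional, the first with the basis set of the geometry's own level, the second with a new basis set. What do they give? The first yields a barrier of 10.8 kcal/mol at ωB97X-D/def2-SVP//B3LYP-D3(BJ)/def2-SVP in the gas phase, in electronic energy, above the reactant at its lowest located minimum. The second yields a barrier of 9.5 kcal/mol at ωB97X-D/def2-TZVP//B3LYP-D3(BJ)/def2-SVP in the gas phase, in electronic energy, above the reactant at its lowest located minimum.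

How do the products of the step, `O=C[C@@H]1C=CC=C[C@H]1C(F)(F)F` and `N#N`, stand against the reactant? The geometry's own level arrives at a -35.9 kcal/mol reaction energy at B3LYP-D3(BJ)/def2-SVP in the gas phase, in electronic energy, between the separate, relaxed molecules of the two sides. The second basis set on that functional arrives at a -34.0 kcal/mol reaction energy at B3LYP-D3(BJ)/6-31G(d)//B3LYP-D3(BJ)/def2-SVP in the gas phase, in electronic energy, between the separate, relaxed molecules of the two sides. The two levels of the other functional arrive at a -34.1 kcal/mol reaction energy at ωB97X-D/def2-SVP//B3LYP-D3(BJ)/def2-SVP in the gas phase, in electronic energy, between the separate, relaxed molecules of the two sides and a -40.1 kcal/mol reaction energy at ωB97X-D/def2-TZVP//B3LYP-D3(BJ)/def2-SVP in the gas phase, in electronic energy, between the separate, relaxed molecules of the two sides.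

How far does each barrier lie from the value at the geometry's own level? Taking the levels in the same order, in electronic energy in the gas phase, the change from B3LYP-D3(BJ)/def2-SVP to B3LYP-D3(BJ)/6-31G(d)//B3LYP-D3(BJ)/def2-SVP moves the barrier, counted from the reactant at its lowest located minimum, by 0.3 kcal/mol: the two values count as about the same. Next, in electronic energy in the gas phase, the change from B3LYP-D3(BJ)/def2-SVP to ωB97X-D/def2-SVP//B3LYP-D3(BJ)/def2-SVP raises the barrier, counted from the reactant at its lowest located minimum, by 4.7 kcal/mol. Last, in electronic energy in the gas phase, the change from B3LYP-D3(BJ)/def2-SVP to ωB97X-D/def2-TZVP//B3LYP-D3(BJ)/def2-SVP raises the barrier, counted from the reactant at its lowest located minimum, by 3.4 kcal/mol.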